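Question: which bonds change in `C[NH:1][CH:7](C)[NH:8][CH3:4]>>[H]/[N:8]=[CH:7]\C.C[NH:1][CH3:4]`, and what barrier does this step carry? On C7 sit a methyl group and one hydrogen, and C7 stands between two nitrogens, N1 and N8. Each of these nitrogens carries one hydrogen and one methyl group; the methyl carbon on N8 is labelled C4, while the one on N1 carries no label. The reactant is a single open-chain molecule with two amine nitrogens on one carbon. The bonds that change in this step: a carbon-nitrogen bond forms, two carbon-nitrogen bonds break and a carbon-nitrogen single bond becomes a double bond; the members of its class, steps that start from one molecule, drawn from a public data set and recomputed here, share this pattern. Of a structure only the changing bonds, and which of them have an atom in common, decide on membership; 10 non-hydrogen atoms is the largest member's size. The step starts from this one molecule and gives two. C4 moves as a methyl group from N8 to N1: C4-N8 breaks and C4-N1 forms. In the same step C7-N1 breaks, which separates the fragment holding N1 from the fragment holding C7 and N8, and C7-N8 rises to a double bond. At the saddle point the reacting atoms C4, N1, C7 and N8 form a ring of four atoms. The products are the imine `[H]/[N:8]=[CH:7]\C`, whose N8 now bears one hydrogen and whose C7 bears a methyl group and one hydrogen, and dimethylamine `C[NH:1][CH3:4]`, whose N1 now bears two methyl groups and one hydrogen. Geometries from B3LYP-D3(BJ)/def2-SVP; on them electronic energies in the gas phase, barriers from the minimum at the reactant end of the path. This step's barrier is 92.0 kcal/mol at M06-2X/def2-TZVP and 90.2 kcal/mol at ωB97M-V/def2-TZVP: it moves by -1.8 kcal/mol. Its class, 162 steps computed alike, has a median of -1.2 kcal/mol for that change, with eight of ten from -1.9 kcal/mol to -0.5 kcal/mol: this step lies inside that span. For a next step of this class computed alike, add the class's median to its barrier at M06-2X/def2-TZVP and allow 0.7 kcal/mol either way for the barrier at ωB97M-V/def2-TZVP: of the steps counted, eight of ten or more bear that out. Taken as it is, this step's barrier at M06-2X/def2-TZVP misses the one at ωB97M-V/def2-TZVP by 1.8 kcal/mol; the class's median added gives a sum of 90.8 kcal/mol, 0.6 kcal/mol away: within the allowance. This step belongs to the 162 steps counted.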